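The question: for the step `O(c1c(c(Cl)c(C([C:9](CC)=[CH2:8])=O)cc1)Cl)[C@H]1C[C@@H](C1)C(=O)O.C[CH:3]C>>[C:9](C(=O)c1c(Cl)c(Cl)c(O[C@H]2C[C@H](C(O)=O)C2)cc1)(CC)[CH2:8][CH:3](C)C`, which bonds change, what does the transition state look like, what is the barrier, and where does the step finish in energy?

C8-C3 forms, joining the methylene carbon C8 of the substrate to C3 of the isopropyl radical, and C8-C9 becomes single. The drawing shows no bond that breaks. The drawing shows an attack of a carbon radical on the methylene end of an alkene that bears a carbonyl group.

Next, the groups on the reacting atoms. C8 carries two hydrogens and has C9 as its one carbon neighbour. C9 carries an ethyl group and the carbonyl carbon. That carbonyl group is joined to a benzene ring with two chlorine atoms and an ether oxygen, and the oxygen links the benzene ring to a four-membered carbon ring bearing a carboxylic acid group. C3 carries one hydrogen and two methyl groups. In the product, C9 has three carbon neighbours and no hydrogen.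

Two questions are open: how far apart are C8 and C3 at the saddle, and how much has C8-C9 changed there? The reactant has C8-C9 of length 1.33 Å at the reactant end of the path. The optimised transition state has C8-C3 measuring 2.38 Å at the saddle point and C8-C9 at 1.35 Å in the transition state. The product has C8-C3 of length 1.54 Å at the end of the path and C8-C9 at 1.49 Å at the product end.

How high is the barrier? For the energies, values are gas-phase electronic energy, measured from the two partners' complex. Both energies and geometries stem from a neural network potential named OrbMol v2. This step has a barrier of 4.4 kcal/mol. The barrier counts from a single conformer and arrangement of the partners, and a lower one may exist.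

And where does the step finish? The calculation yields a -31.2 kcal/mol reaction energy between the two end minima. The potential imitates ωB97M-V/def2-TZVPD.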